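`FC(F)(F)[C:8]([CH:9]=[CH2:6])=[CH2:7].CO/[CH:2]=[CH:3]/[N+](=O)[O-]`

The question is this: when six dienes that differ only in the group on C8 react with one and the same alkene to close a ring, how high is the barrier for each member, and which quantity at the transition state goes along with that barrier?

Two new bonds have to be made, C6-C2 and C7-C3, and as drawn no bond has to be broken outright. Four bonds between atoms that stay joined change their order: C6-C9 drops to a single bond, C8-C7 drops to a single bond, C2-C3 drops to a single bond, and C9-C8 rises to a double bond. Written out for the trifluoromethyl member, the whole change is `FC(F)(F)[C:8]([CH:9]=[CH2:6])=[CH2:7].CO/[CH:2]=[CH:3]/[N+](=O)[O-]>>CO[C@@H:2]1[CH2:6][CH:9]=[C:8](C(F)(F)F)[CH2:7][C@H:3]1[N+](=O)[O-]`. The diene supplies the chain C6, C9, C8, C7, here as `[CH2:6]=[CH:9][C:8](=[CH2:7])C(F)(F)F`, and the alkene supplies C2 and C3, as `CO/[CH:2]=[CH:3]/[N+](=O)[O-]`. The two ends of the chain, C6 and C7, are the atoms of the diene that take up new bonds. At the transition state the reacting atoms form a ring of six atoms in every member. In the alkene, C2 bears a methoxy group and C3 bears a nitro group. C6 meets the carbon with the methoxy group, and C7 meets the carbon with the nitro group. In the trifluoromethyl product, `CO[C@@H:2]1[CH2:6][CH:9]=[C:8](C(F)(F)F)[CH2:7][C@H:3]1[N+](=O)[O-]`, both groups of the alkene stand on neighbouring ring atoms, and the group of the diene stays on C8.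

What differs is the group on C8, and nothing else. The six dienes, in the order used here, are `[CH2:6]=[CH:9][C:8](=[CH2:7])C(F)(F)F` for the trifluoromethyl member, `[CH2:6]=[CH:9][C:8](=[CH2:7])OC` for the methoxy member, `[CH2:6]=[CH:9][C:8](=[CH2:7])Br` for the bromo member, `[CH2:6]=[CH:9][C:8](=[CH2:7])Cl` for the chloro member, `[CH2:6]=[CH:9][C:8](=[CH2:7])F` for the fluoro member and `[CH2:6]=[CH:9][C:8](=[CH2:7])C` for the methyl member. The methoxy group that names a member stands on C8 and comes on top of the methoxy group on C2, which all six products carry. C8 is an inner carbon of the chain, bonded to C9 and C7, and it takes up no new bond itself. The varied group therefore stands right beside a reacting end: C8 is the direct neighbour of C7, while C9 lies between C8 and C6. As drawn, the members fall into three groups by the atom bound to C8. The bromo, chloro and fluoro members attach a single halogen atom, the trifluoromethyl and methyl members attach a carbon, and the methoxy member attaches an oxygen.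

Three things are open: how high each barrier is, how far and how evenly the two new bonds have come at the transition state, and what the charges on the diene ends do from member to member.

The barriers come with a convention. Unless something else is named, an energy here is an electronic energy at ωB97M-V/def2-TZVP on geometries from B3LYP-D3(BJ)/def2-SVP in the gas phase, and a barrier is counted from the separated molecules. Starting with the trifluoromethyl and methoxy dienes, the calculation finds that the barrier in electronic energy above the separated molecules at ωB97M-V/def2-TZVP//B3LYP-D3(BJ)/def2-SVP in the gas phase for the trifluoromethyl member, 20.9 kcal/mol, is lower than that for the methoxy member, 24.6 kcal/mol. The bromo and chloro dienes form the next pair, and here the barrier in electronic energy above the separated molecules at ωB97M-V/def2-TZVP//B3LYP-D3(BJ)/def2-SVP in the gas phase for the bromo member, 21.9 kcal/mol, and that for the chloro member, 22.3 kcal/mol, are about the same. For the remaining pair, the fluoro and methyl dienes, the computed result is that the barrier in electronic energy above the separated molecules at ωB97M-V/def2-TZVP//B3LYP-D3(BJ)/def2-SVP in the gas phase for the fluoro member, 24.2 kcal/mol, and that for the methyl member, 23.5 kcal/mol, are about the same. The six dienes span a range of 3.7 kcal/mol between the lowest and the highest value of the barrier in electronic energy above the separated molecules at ωB97M-V/def2-TZVP//B3LYP-D3(BJ)/def2-SVP in the gas phase in the series.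

How far have the two new bonds come at the transition state? By bond order is meant the Wiberg bond order in the IAO basis, by charge the IAO charge, at B3LYP-D3(BJ)/def2-SVP. In the optimised structures, on average the two forming bonds stand at 37% of their change in bond order at the transition state of the trifluoromethyl member, on average the two forming bonds stand at 41% of their change in bond order at the transition state of the methoxy member, and on average the two forming bonds stand at 38% of their change in bond order at the transition state of the bromo member. For the other three dienes, on average the two forming bonds stand at 39% of their change in bond order at the transition state of the chloro member, on average the two forming bonds stand at 40% of their change in bond order at the transition state of the fluoro member, and on average the two forming bonds stand at 38% of their change in bond order at the transition state of the methyl member. Placed on the path from the reactants to the product, the transition state of the trifluoromethyl member is early, and the transition state of the methoxy member is central.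

How evenly do the bonds change? The saddle points of the first three dienes have a synchronicity of 0.98 at the transition state of the trifluoromethyl member, a synchronicity of 0.86 at the transition state of the methoxy member and a synchronicity of 0.94 at the transition state of the bromo member. Those of the other three have a synchronicity of 0.94 at the transition state of the chloro member, a synchronicity of 0.89 at the transition state of the fluoro member and a synchronicity of 0.86 at the transition state of the methyl member. Comparing the two new bonds within one diene, at the transition state of the trifluoromethyl member, C6-C2 and C7-C3 are about equally far along, C6-C2 and C7-C3 are about equally far along at the transition state of the bromo member, and at the transition state of the chloro member, C6-C2 and C7-C3 are about equally far along.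

Now the charges on the two ends of the chain. At the end that lies two bonds from C8 by way of C9, the computed structures have -0.27 e on C6 at the transition state of the trifluoromethyl member and -0.26 e on C6 at the transition state of the methoxy member. The end directly beside the group comes next, with all six members. The calculation arrives at -0.23 e on C7 at the transition state of the trifluoromethyl member, -0.31 e on C7 at the transition state of the methoxy member and -0.25 e on C7 at the transition state of the bromo member. Alongside these stand -0.25 e on C7 at the transition state of the chloro member, -0.29 e on C7 at the transition state of the fluoro member and -0.24 e on C7 at the transition state of the methyl member.

Does the charge on C7 at the transition state go along with the barrier in these six members?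

Among the six members, in every pair that differs in both, the lower barrier in electronic energy above the separated molecules at ωB97M-V/def2-TZVP//B3LYP-D3(BJ)/def2-SVP in the gas phase goes with the less negative charge on C7 at the transition state; in four further pairs the barrier differs though that charge does not.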